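`CS[C:5](=[S:4])[O:3][c:7]1ccccc1-c1ccc(Br)cc1>>CS[C:5]([S:4][c:7]1ccccc1-c1ccc(Br)cc1)=[O:3]`

`CS[C:5](=[S:4])[O:3][c:7]1ccccc1-c1ccccc1Cl>>CS[C:5]([S:4][c:7]1ccccc1-c1ccccc1Cl)=[O:3]`

The two reactions drawn here belong to one class: read from left to right, each is a 1,3 shift of an aryl group from oxygen to sulfur in O-aryl thiono compounds.

The 4-bromophenyl member and the 2-chlorophenyl member share one reacting core. In each starting molecule, C5 carries a methylsulfanyl group, a double bond to S4 and a single bond to O3. O3 links C5 to C7, a carbon of a benzene ring. The ring carbon next to C7 bears a second benzene ring, and each molecule is therefore a biphenyl with its oxygen substituent beside the bond between the two rings. In both reactions, the new bond C7-S4 forms and C7-O3 breaks. C5-S4 drops to a single bond, and O3-C5 rises to a double bond. The one group that is changed is the halogen on the second ring. In the 4-bromophenyl member, bromine stands on the ring carbon opposite the bond between the rings. In the 2-chlorophenyl member, chlorine stands on a ring carbon directly beside that bond. In neither member does the halogen sit on a reacting atom or on an atom next to one: it lies further off. Each product keeps its biphenyl skeleton and its halogen in place. C7 is now bonded to S4, S4 links the ring to C5, and C5 bears O3 as a carbonyl oxygen alongside the methylsulfanyl group.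

Which barrier is the lower is said only for gaps over 1.0 kcal/mol; the energies at both levels rest on the geometries optimised at B3LYP-D3(BJ)/def2-SVP; the numbers compared are electronic energies in the gas phase; either member's barrier starts from the reactant at its lowest located minimum. At B3LYP/def2-SVP, the 4-bromophenyl member has a barrier of 40.1 kcal/mol and the 2-chlorophenyl member one of 41.8 kcal/mol, a gap of 1.7 kcal/mol with the 4-bromophenyl member as the lower. For the 4-bromophenyl member the barrier at B3LYP-D3(BJ)/def2-SVP is 40.8 kcal/mol, for the 2-chlorophenyl member it is 42.0 kcal/mol: the two lie 1.2 kcal/mol apart, and the 4-bromophenyl member has the lower barrier. The 4-bromophenyl member's barrier moves by +0.7 kcal/mol from B3LYP/def2-SVP to B3LYP-D3(BJ)/def2-SVP, the 2-chlorophenyl member's by +0.2 kcal/mol; the 2-chlorophenyl member's barrier less the 4-bromophenyl member's makes a gap of +1.7 kcal/mol before the change and of +1.2 kcal/mol after, a move of 0.5 kcal/mol. Over 160 counted pairs, made of 145 reactions of this class, barriers move by 0.3 kcal/mol in the median, gaps by 0.1 kcal/mol, each taken without its sign; in eight of ten pairs the gap moves by 0.5 kcal/mol at most; where the gap is called at B3LYP/def2-SVP, in 48 pairs, the order holds at B3LYP-D3(BJ)/def2-SVP in 39, turns in none and is too close to call in 9; this pair is one of those counted. Should a further pair of this class come up, the gap at B3LYP/def2-SVP carries over to B3LYP-D3(BJ)/def2-SVP as it is, within 0.5 kcal/mol in eight cases of ten; against a gap's 0.1 kcal/mol, a barrier's own median move is 0.3 kcal/mol: twice as much or more; how true either level is lies outside these numbers. The gap of this pair moves by 0.5 kcal/mol, which lies within the 0.5 kcal/mol that covers eight cases of ten; the pair's order holds: the 4-bromophenyl member has the lower barrier at B3LYP/def2-SVP and at B3LYP-D3(BJ)/def2-SVP.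

How often such an estimate holds was counted on some computed cases of the class; for further cases it may hold less often.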